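The methoxy member: `C[C:3](=[O:5])[C:7](c1cccnc1)=[C:1]=[O:8].CO[C:4]#[CH:9]>>CO[c:4]1[o:5][c:3](C)[c:7](-c2cccnc2)[c:1](=[O:8])[cH:9]1`. The methyl member: `C[C:3](=[O:5])[C:7](c1cccnc1)=[C:1]=[O:8].C[C:4]#[CH:9]>>C[c:3]1[o:5][c:4](C)[cH:9][c:1](=[O:8])[c:7]1-c1cccnc1`.

The two reactions shown share their class: either one, taken from left to right as drawn, is a [4+2] cycloaddition of an alpha-oxoketene with an alkyne to a 4H-pyran-4-one.

The single change between the two reactions is the group on C4: a methoxy group, bonded through its oxygen, in the methoxy member, and a methyl group in the methyl member. The left-hand side of each member holds two molecules. One is the same alpha-oxoketene in both members: C3 carries a methyl group and is double-bonded to O5, C7 carries a pyridine ring and is double-bonded to C1, and C1 is double-bonded to O8. The other is an alkyne in which C4 is triple-bonded to C9, and C9 bears a hydrogen. The right-hand side of each member holds one molecule, with a six-membered ring of O5, C3, C7, C1, C9 and C4, and with O8 on C1 outside the ring. The right-hand side has two bonds that the left-hand side lacks: O5-C4 forms and C1-C9 forms. No pair of atoms bonded on the left-hand side comes apart. Among the bonds present on both sides, O5-C3 drops to a single bond, C7-C1 drops to a single bond, C3-C7 rises to a double bond, and C4-C9 drops from a triple to a double bond. The changed group stands directly on an atom whose bonds change: on the left-hand side C4 is an alkyne carbon, and on the right-hand side it is the ring carbon between O5 and C9.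

The reaction energies compared come from the single level B3LYP-D3(BJ)/def2-SVP, for the gas phase; the structures of reactants and products were optimised once, at B3LYP-D3(BJ)/def2-SVP, and their harmonic frequencies come from that level too; lower means further towards the negative; at 1.0 kcal/mol or less apart, two reaction energies are too close to call; either member's reaction energy is a difference between the separate, relaxed molecules of the two sides: right-hand side less left-hand side; the conditions behind a free energy are an ideal gas at 1 atm for each molecule, and 298.15 K; a product that is one molecule has less free motion than the two reactants had, and only the free energy counts that loss of entropy.

The methoxy member's reaction energy in electronic energy amounts to -76.9 kcal/mol, the methyl member's to -65.7 kcal/mol: the methoxy member is lower in reaction energy by 11.2 kcal/mol.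

Taken in free energy, the reaction energy is -56.5 kcal/mol in the methoxy member's case and -46.5 kcal/mol in the methyl member's: the methoxy member is lower in reaction energy by 10.0 kcal/mol.

On paper, the methyl member's reaction forwards and the methoxy member's backwards add up to an exchange, whose energy is the methyl member's reaction energy less the methoxy member's.

From electronic energy to free energy, +20.4 kcal/mol is the shift of the methoxy member's reaction energy and +19.2 kcal/mol that of the methyl member's; the difference between the two changes by 1.2 kcal/mol, from +11.2 kcal/mol to +10.0 kcal/mol.

From 231 reactions of this class 335 pairs were formed and counted: a pair's difference changes by a median of 0.5 kcal/mol, against 18.8 kcal/mol for a reaction energy alone, both as sizes; in eight pairs out of ten the change is 1.1 kcal/mol or less; a lower member is named in electronic energy in 218 pairs; in free energy that member stays lower in 202, gives way in none, and the call is too close in 16; the pairs counted for the class include this pair.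

Looking ahead to the next pair of this class, take the difference in free energy to be its value in electronic energy: within 1.1 kcal/mol of that value eight times out of ten; the lower member stays the lower in 202 of 218 pairs that can be ranked; for a single reaction energy the median shift is 18.8 kcal/mol: at least twice a difference's 0.5 kcal/mol; what is measured is the change of the kind of energy, not the error of the harmonic treatment.

In this pair the difference changes by 1.2 kcal/mol, outside the rule's 1.1 kcal/mol; in electronic energy as in free energy, the lower reaction energy belongs to the methoxy member.

How often such an estimate holds was counted on some computed cases of the class; for further cases it may hold less often.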